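The forecaster saw the structures of the step, the bonds that change, the level and the medium; it saw no number from the calculation. What anyone can read from the drawing is this: `O=[C:1]1[CH:7]=[C:9](Cl)[C@H:3]1Cl>>O=[C:1]=[CH:7]/[C:9](Cl)=[CH:3]/Cl`.

What does the drawing hold? On the left stands a four-membered ring of C1, C7, C9 and C3. C1 carries the carbonyl oxygen, C7 carries a hydrogen, C9 carries a chlorine, and C3 carries a chlorine and a hydrogen. C7-C9 is the double bond of the ring. On the right the chain is open, with C1 between the oxygen and C7. C1-C3 breaks. C1-C7 rises to a double bond, C9-C3 rises to a double bond, and C7-C9 drops to a single bond.

As drawn, from left to right, this step is an electrocyclic ring opening of a cyclobutenone to a vinylketene.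

How high should the barrier be? The forecaster pictured the electrons of C1-C3 sliding into the pi system as that bond stretched. It reasoned that the carbonyl at C1 would help this shift toward the ketene. It expected the chlorine on C3 to rotate outward and to lower the barrier by donating a lone pair into the lengthening bond. The chlorine on C9 should change little, with a slight inductive pull. The forecaster concluded that the barrier should sit somewhat below that of a bare ring.

What should the transition state look like? The forecaster judged that the pi system would reorganise while the ring was still folded, and it expected C1-C3 to be stretched at that point. The forecaster reasoned that the gain from opening the ring would be offset by the loss of a carbon-carbon sigma bond, so it expected a near thermoneutral step and a central transition state.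

How far does the breaking bond stretch? The optimised structures have C1-C3 measuring 1.57 Å at the reactant end of the path and C1-C3 measuring 2.11 Å at the transition state. The forecast of 2.10 Å for C1-C3 is 0.01 Å shorter than the calculated value and counts as a hit.

What kind of path connects the two ends? The saddle point carries a single imaginary frequency of 512i cm-1, and the path has a single stage.

What do the two ends of the breaking bond carry? Charges are IAO charges and bond orders are Wiberg bond orders in the IAO basis, at B3LYP-D3(BJ)/def2-SVP. C1 has a charge of 0.38 e on C1 at the reactant end of the path and a charge of 0.40 e on C1 at the transition state. C3 has a charge of -0.16 e on C3 at the reactant end of the path and a charge of -0.25 e on C3 at the transition state.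

How far have the four bonds come at the saddle point? The bond that breaks keeps a bond order of 0.39 for C1-C3. Beside it stand a bond order of 1.32 for C1-C7, a bond order of 1.29 for C9-C3 and a bond order of 1.39 for C7-C9. C1-C3 has made 59% of its change in bond order. As for the place of the saddle point along the path, the blind forecast that the transition state would be central holds: the saddle point is central.

What does the step cost? The level is ωB97M-V/def2-TZVP//B3LYP-D3(BJ)/def2-SVP in the gas phase and the energies are given in electronic energy, unless something else is named; a barrier is counted from the minimum at the reactant end of the path. For the whole step the calculation yields a reaction energy in electronic energy between the minima at the two ends of the path at ωB97M-V/def2-TZVP//B3LYP-D3(BJ)/def2-SVP in the gas phase that comes to 0.2 kcal/mol.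

Does a continuum medium shift the climb? Going from the gas phase to a conductor-like polarizable continuum model of toluene at B3LYP-D3(BJ)/def2-SVP, in electronic energy, moves the barrier, counted from the reactant at its lowest located minimum, by 0.9 kcal/mol, which counts as about the same. Going from the gas phase to the SMD (solvation model based on density) continuum model of toluene at B3LYP-D3(BJ)/def2-SVP, in electronic energy, raises the barrier, counted from the reactant at its lowest located minimum, by 1.5 kcal/mol. Going from the gas phase to a conductor-like polarizable continuum model of acetonitrile at B3LYP-D3(BJ)/def2-SVP, in electronic energy, raises the barrier, counted from the reactant at its lowest located minimum, by 1.6 kcal/mol. Going from the gas phase to the SMD (solvation model based on density) continuum model of acetonitrile at B3LYP-D3(BJ)/def2-SVP, in electronic energy, raises the barrier, counted from the reactant at its lowest located minimum, by 2.1 kcal/mol.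

And the height itself? Across the levels of theory, the barrier in electronic energy above the minimum at the reactant end of the path in the gas phase, always with the saddle point and the minima on both sides as optimised at B3LYP-D3(BJ)/def2-SVP, comes to 20.9 kcal/mol at B3LYP-D3(BJ)/def2-SVP, 25.0 kcal/mol at M06-2X/6-31G(d), 23.6 kcal/mol at M06-2X/def2-TZVP, 25.3 kcal/mol at ωB97X-D/6-311+G(d,p) and 24.5 kcal/mol at ωB97M-V/def2-TZVP. The blind forecast of 26.0 kcal/mol for the barrier in electronic energy above the minimum at the reactant end of the path at ωB97M-V/def2-TZVP//B3LYP-D3(BJ)/def2-SVP in the gas phase lies 1.5 kcal/mol over the calculated value and counts as a hit.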